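`CCC(=O)[C:8]1=[CH:1][O:6][C:9]1(C)C>>CCC(=O)[C:8]([CH:1]=[O:6])=[C:9](C)C`

`CC(=O)O[C:8]1=[CH:1][O:6][C:9]1(C)C>>CC(=O)O[C:8]([CH:1]=[O:6])=[C:9](C)C`

As drawn, from left to right, either reaction is a four-electron ring opening of a 2H-oxete.

Same in both: a four-membered ring of one oxygen and three carbons, with one double bond in the ring. Going round it, C1 carries a hydrogen and is double-bonded to C8 and single-bonded to O6; O6 is single-bonded to C9; C9 carries two methyl groups and closes the ring through a single bond to C8. The bond changes are also shared. O6-C9 breaks, and that opens the ring; no new bond forms between separate atoms. C1-C8 drops to a single bond, O6-C1 rises to a double bond, and C8-C9 rises to a double bond.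

The one changed group stands on C8. In the propanoyl member, C8 is bonded to a ketone carbonyl carbon that carries an ethyl group. In the acetoxy member, C8 is bonded to an oxygen that carries an acetyl group. C8 is no end of the breaking bond: it is next to C9, which is one end.

Both products are open chains. C1 and O6 end up as an aldehyde group on C8, and C8 is double-bonded to C9, which keeps its two methyl groups. The propanoyl member gives a keto aldehyde, the acetoxy member an enol ester that also carries the aldehyde.

For either member a barrier is the height above the reactant at its lowest located minimum; a gap is called only where it is larger than 1.0 kcal/mol; the kind of energy and the medium stay the same throughout: electronic energy, in the gas phase; the energies at both levels rest on the geometries optimised at B3LYP-D3(BJ)/def2-SVP.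

At B3LYP/def2-SVP the barrier is 20.7 kcal/mol for the propanoyl member and 24.6 kcal/mol for the acetoxy member: the propanoyl member has the lower barrier, by 3.9 kcal/mol.

At B3LYP-D3(BJ)/def2-SVP, the propanoyl member has a barrier of 19.7 kcal/mol and the acetoxy member one of 23.7 kcal/mol; the gap is 4.0 kcal/mol, and the lower barrier is the propanoyl member's.

Between B3LYP/def2-SVP and B3LYP-D3(BJ)/def2-SVP the two barriers move by -1.0 kcal/mol (the propanoyl member) and -0.9 kcal/mol (the acetoxy member); the gap between the two, counted as the acetoxy member's barrier less the propanoyl member's, changes from +3.9 kcal/mol to +4.0 kcal/mol, by 0.1 kcal/mol.

Taking the counted pairs of the class together, 367 pairs of 263 reactions, a barrier's move has a median size of 0.5 kcal/mol, a gap's move one of 0.2 kcal/mol, and eight of ten gaps move by no more than 0.4 kcal/mol; among the 293 pairs with a called gap at B3LYP/def2-SVP the order is the same at B3LYP-D3(BJ)/def2-SVP for 289, the other way round for none and too close to call for 4; this pair is among those counted.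

Where a further pair of the class comes in, take the gap at B3LYP/def2-SVP as the estimate of the gap at B3LYP-D3(BJ)/def2-SVP, usually to within 0.4 kcal/mol; a single barrier is another matter: its median move, 0.5 kcal/mol, is at least twice the gap's, 0.2 kcal/mol; these numbers are on the change of level alone, not on how true either level is.

For this pair the gap's move is 0.1 kcal/mol: within the 0.4 kcal/mol that covers eight cases of ten; the pair's order holds: the propanoyl member has the lower barrier at B3LYP/def2-SVP and at B3LYP-D3(BJ)/def2-SVP.

How often such an estimate holds was counted on some computed cases of the class; for further cases it may hold less often.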